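We stand at the reactant end of the path, with the two molecules drawn side by side, and we write the whole step on the board: `CCC/[CH:8]=[N+:3]1/CCC(=O)[N-:7]1.C[N:2]=[CH2:1]>>CCC[C@@H:8]1[N:3]2CCC(=O)[N:7]2[CH2:1][N:2]1C`. The step drawn here, read from left to right, is a 1,3-dipolar cycloaddition of an azomethine imine to an imine.

Let us read the left-hand molecule slowly. C8 carries a propyl chain and a hydrogen, and it is drawn double to N3. N3 bears the positive charge and is bonded directly to N7, which bears the negative charge. N7 is also bonded to a carbonyl carbon. The ring of this molecule is five-membered and holds two methylene groups beside the carbonyl group. The right-hand molecule is an imine: C1 is a methylene end, drawn double to N2, and N2 carries a methyl group.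

Now we turn to the bonds that the drawing asks for. Two bonds form, C8-N2 and N7-C1. C8-N3 drops to a single bond, and N2-C1 drops to a single bond. In the product, C8, N2, C1, N7 and N3 are linked in a new ring, and the old ring stays, sharing N3 and N7 with the new one. The transition state on this path has the exo shape.

We walk along this path with numbers in hand, and two conventions come with them. For the energies, the level is B3LYP-D3(BJ)/def2-SVP in the gas phase, the energies are given in electronic energy and a barrier is counted from the complex of the two partners, unless something else is named. For the bonds, charges are IAO charges and bond orders are Wiberg bond orders in the IAO basis.

We keep our eyes on C8 and N2, and on N7 and C1. In the calculation, the point at 24% of the stretch of the path in which the bonds change has an electronic energy at B3LYP-D3(BJ)/def2-SVP in the gas phase of 13.3 kcal/mol above the complex of the two partners, with 2.43 Å for C8-N2 (bond order 0.11), 2.43 Å for N7-C1 (0.13).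

Where along the stretch does the transition state lie? The transition state lies at 55% of the stretch of the path in which the bonds change.

How high does it stand? The calculation gives a barrier of 21.0 kcal/mol in electronic energy above the complex of the two partners at B3LYP-D3(BJ)/def2-SVP in the gas phase. Right beside it stands a barrier of 22.1 kcal/mol in electronic energy above the complex of the two partners at ωB97M-V/def2-TZVP//B3LYP-D3(BJ)/def2-SVP in the gas phase.

How far have the bond changes come at the transition state? Judged by how far the bond changes have come at the transition state, 43% on average (under 40% early, over 60% late), the transition state is central; the per cent of the stretch says where it lies on the way, which is another measure. The path runs in one stage.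

We go back to C8 and N2, and to N7 and C1, on the other side of the transition state. There, the point at 75% of the stretch of the path in which the bonds change has an electronic energy at B3LYP-D3(BJ)/def2-SVP in the gas phase of 12.5 kcal/mol above the complex of the two partners, with 1.75 Å for C8-N2 (bond order 0.75), 1.86 Å for N7-C1 (0.68).

The point at 75% of that stretch is not the path's end: its energy stands 34.0 kcal/mol above the minimum at the product end of the path. The step has a reaction energy that comes to -21.5 kcal/mol in electronic energy between the minima at the two ends of the path at B3LYP-D3(BJ)/def2-SVP in the gas phase.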